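Which groups sit on the reacting atoms of `CC[C:2]#[N+:6][CH2-:1].C[C:7]([N+](=O)[O-])=[CH2:4]>>CC[C:2]1=[N:6][CH2:1][C@:7](C)([N+](=O)[O-])[CH2:4]1`?

The step drawn here, read from left to right, is a 1,3-dipolar cycloaddition of a nitrile ylide to an alkene.

What does the ylide bring? In `[CH2-:1][N+:6]#[C:2]CC` an ethyl group sits on C2, and C2 is joined by a triple bond to N6. N6 carries a formal positive charge and is singly bonded to C1, a methylene carbon with a formal negative charge. C1 bears two hydrogens and nothing else beside N6. C2, N6 and C1 are the three atoms of this molecule that enter the new ring, and the ethyl group stays outside it.

What does the alkene bring? In `[CH2:4]=[C:7](C)[N+](=O)[O-]` the double bond runs between C4 and C7. C4 is a bare methylene end with two hydrogens. C7 carries a methyl group and a nitro group, whose nitrogen is attached directly to C7. Both substituents of the alkene stand at this one end of the double bond.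

Which bonds change? Two bonds form in the same step: C2-C4 and C1-C7. The ethyl-bearing end of the ylide joins the bare methylene end of the alkene, and the methylene end of the ylide joins the carbon with the methyl and nitro groups. C4-C7 drops to a single bond.

What is new in the product? `CC[C:2]1=[N:6][CH2:1][C@:7](C)([N+](=O)[O-])[CH2:4]1` holds a five-membered ring of four carbons and one nitrogen. The triple bond of the ylide now stands as a carbon-nitrogen double bond in that ring, and N6 and C1 carry no formal charge. C7 keeps its methyl and nitro groups and is drawn with a defined configuration.

Electronic energies in the gas phase, barriers from the complex of the two partners; both levels on geometries from B3LYP-D3(BJ)/def2-SVP. At M06-2X/def2-TZVP the saddle point lies 2.4 kcal/mol below the separated molecules and above the complex to which they first bind, 5.6 kcal/mol below them: the barriers here count from that complex.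

Between M06-2X/def2-TZVP and ωB97M-V/def2-TZVP this step's barrier moves by +0.3 kcal/mol: from 3.2 kcal/mol to 3.5 kcal/mol. That move has a median of 0.0 kcal/mol in its class (193 steps computed alike) and runs from -0.3 kcal/mol to +0.5 kcal/mol in eight of ten: this step lies inside that span. A small median move, 0.0 kcal/mol: what counts on a next step of this class computed alike is the allowance, 0.5 kcal/mol around the barrier at M06-2X/def2-TZVP with the median added: it held in eight of ten or more of these steps. For this step too the sum came within the allowance: 3.2 kcal/mol, 0.3 kcal/mol from its barrier at ωB97M-V/def2-TZVP; taken as it is, the barrier at M06-2X/def2-TZVP misses that at ωB97M-V/def2-TZVP by 0.3 kcal/mol; this step is itself among the 193 steps counted.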